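At the reactant end of the path every bond is as drawn, in the alkene `C/[CH:6]=[CH:4]\c1cccc([N+](=O)[O-])c1` and the peracid `C[C:5](=[O:8])[O:9][OH:10]`. C4 and C6 share the double bond; C4 carries the ring with the nitro group, and C6 carries the methyl group. In the peracid, C5 bears the doubly bonded O8 and the singly bonded O9, O9 is joined to O10, and O10 holds H10. The step as drawn is `C/[CH:6]=[CH:4]\c1cccc([N+](=O)[O-])c1.C[C:5](=[O:8])[O:9][OH:10]>>C[C@@H:6]1[C@H:4](c2cccc([N+](=O)[O-])c2)[O:10]1.C[C:5]([OH:8])=[O:9]`. As drawn, from left to right, this step is an epoxidation of an alkene by a peracid (the Prilezhaev reaction).

Read the two sides against each other. O10 leaves O9 and ends up bonded to both C4 and C6. Three bonds form, C6-O10, C4-O10 and H10-O8, and two break, O10-H10 and O10-O9. H10 thus moves from O10 to O8. C6-C4 drops to a single bond, C5-O8 drops to a single bond, and O9-C5 rises to a double bond. One product, `C[C@H]1O[C@H]1c1cccc([N+](=O)[O-])c1`, holds a three-membered ring; the other is the acid `CC(=O)O`. The drawing leaves open where the transition state lies, how high it stands and in what order these bonds change.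

The path itself comes next. What follows is electronic energy at B3LYP-D3(BJ)/def2-SVP in the gas phase, with each barrier counted from the complex of the two partners, wherever nothing else is named. The charges are IAO charges and the bond orders are of Wiberg's kind, in the IAO basis. What do the distances around O10 look like at a point on the way up? At 24% of the stretch of the path in which the bonds change, the electronic energy at B3LYP-D3(BJ)/def2-SVP in the gas phase is 18.5 kcal/mol above the complex of the two partners, with C6-O10 at 2.13 Å (bond order 0.18), C4-O10 at 2.32 Å (0.14), H10-O8 at 1.64 Å (0.14), O10-H10 at 1.00 Å (0.72), O10-O9 at 1.69 Å (0.71).

Where does the transition state lie? The transition state lies at 40% of the stretch of the path in which the bonds change. The computed climb to this saddle point is a barrier of 20.9 kcal/mol above the complex of the two partners, in electronic energy at B3LYP-D3(BJ)/def2-SVP in the gas phase. Beside it stands a barrier of 29.8 kcal/mol above the complex of the two partners, in electronic energy at ωB97M-V/def2-TZVP//B3LYP-D3(BJ)/def2-SVP in the gas phase. Is this transition state early or late? Early or late is judged here by the bond orders: on average the several forming and breaking bonds have come 28% of their way at the transition state (early under 40%, late over 60%), which makes it early; the place on the way, in per cent of the stretch, is a second measure.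

Do the bonds change together or one after the other? Along the path O10-O9 changes before C4-O10, and along the path O10-O9 changes before H10-O8. Along the path O10-H10 lags behind O10-O9. For H10, along the path H10-O8 and O10-H10 change together. Along the path H10-O8 lags behind C6-O10. The path runs in one stage.

At what place on the path does O10-O9 go through the middle of its change? O10-O9 has made half of its change by 41% of the stretch of the path in which the bonds change. And C6-O10? C6-O10 has made half of its change by 48% of that stretch. And C4-O10? C4-O10 has made half of its change by 65% of that stretch.

At a point beyond the transition state, what has become of H10 and O9? At 51% of the stretch of the path in which the bonds change, the electronic energy at B3LYP-D3(BJ)/def2-SVP in the gas phase is 19.6 kcal/mol above the complex of the two partners, with C6-O10 at 1.84 Å (bond order 0.50), C4-O10 at 2.10 Å (0.34), H10-O8 at 1.56 Å (0.20), O10-H10 at 1.04 Å (0.66), O10-O9 at 1.95 Å (0.37). The point at 51% of that stretch is not the path's end: its energy stands 73.7 kcal/mol above the minimum at the product end of the path. The calculation gives a -54.1 kcal/mol reaction energy between the minima at the two ends of the path, in electronic energy at B3LYP-D3(BJ)/def2-SVP in the gas phase.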